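Start with what sits on the reacting atoms in `C[CH2:7][OH:1].c1cncc(C[CH:8]=[O:6])c1>>C[CH:7]=[O:1].c1cncc(C[CH2:8][OH:6])c1`. On the left, C7 carries a methyl group, the hydroxyl oxygen O1 with its H1, and the hydrogen H7. In the other molecule, C8 is an aldehyde carbon double-bonded to O6, and a methylene links it to a pyridine ring. To get to the right-hand side, H7 has to move from C7 to C8, and H1 from O1 to O6. So H7-C7 and O1-H1 break, and H7-C8 and H1-O6 form. As drawn, C7-O1 rises to a double bond and C8-O6 drops to a single bond.

As drawn, from left to right, this step is an uncatalysed transfer of two hydrogens from an alcohol to a carbonyl group.

From the structures one would expect the two sides to be near mirror images, each with a primary alcohol and an aldehyde. The forecaster thought that a methyl group should stabilise a carbonyl slightly better than a carbon attached to an electron-poor ring. It expected the new aldehyde at C7 to be the slightly better-stabilised carbonyl. The forecaster concluded that the exchange should run slightly downhill. For the climb, the forecaster reasoned that a carbon-hydrogen bond and an oxygen-hydrogen bond would both have to stretch in one cyclic arrangement. It expected considerable charge separation in the hydride-like motion. It also expected the pyridine ring to do little to help. The forecaster concluded that this barrier should sit above those of ordinary proton transfers.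

Now to the energies. Unless something else is named, barriers are counted from the separated molecules and given in electronic energy, in the gas phase, at ωB97M-V/def2-TZVP//B3LYP-D3(BJ)/def2-SVP. For this saddle point the calculation arrives at a barrier of 26.2 kcal/mol above the separated molecules, in electronic energy at ωB97M-V/def2-TZVP//B3LYP-D3(BJ)/def2-SVP in the gas phase. The blind forecast of 36.0 kcal/mol for the barrier in electronic energy above the separated molecules at ωB97M-V/def2-TZVP//B3LYP-D3(BJ)/def2-SVP in the gas phase came out 9.8 kcal/mol too high.

The same structures can also be put through other levels. On the geometries optimised at B3LYP-D3(BJ)/def2-SVP, the saddle point's and those of the minima on both sides, the barrier in electronic energy above the separated molecules in the gas phase comes to 17.1 kcal/mol at B3LYP-D3(BJ)/def2-SVP, 22.4 kcal/mol at B3LYP-D3(BJ)/def2-TZVP, 23.6 kcal/mol at M06-2X/6-31G(d), 20.8 kcal/mol at ωB97X-D/def2-SVP and 26.2 kcal/mol at ωB97M-V/def2-TZVP. Change the basis set alone, and from B3LYP-D3(BJ)/def2-SVP to B3LYP-D3(BJ)/def2-TZVP//B3LYP-D3(BJ)/def2-SVP the barrier, counted from the separated molecules, rises by 5.3 kcal/mol; both barriers are in electronic energy in the gas phase. Change both the functional and the basis set, and from B3LYP-D3(BJ)/def2-SVP to M06-2X/6-31G(d)//B3LYP-D3(BJ)/def2-SVP the barrier, counted from the separated molecules, rises by 6.5 kcal/mol; both barriers are in electronic energy in the gas phase. Keep the basis set and change the functional, and from B3LYP-D3(BJ)/def2-SVP to ωB97X-D/def2-SVP//B3LYP-D3(BJ)/def2-SVP the barrier, counted from the separated molecules, rises by 3.7 kcal/mol; both barriers are in electronic energy in the gas phase.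

That leaves where the step leads. The path ends with a reaction energy of -4.3 kcal/mol between the minima at the two ends of the path, in electronic energy at ωB97M-V/def2-TZVP//B3LYP-D3(BJ)/def2-SVP in the gas phase. The geometry's own level gives a reaction energy of -4.1 kcal/mol between the minima at the two ends of the path, in electronic energy at B3LYP-D3(BJ)/def2-SVP in the gas phase. The separated molecules show a reaction energy of -2.5 kcal/mol between the separate, relaxed molecules of the two sides, in electronic energy at ωB97M-V/def2-TZVP//B3LYP-D3(BJ)/def2-SVP in the gas phase. The blind forecast of -1.5 kcal/mol for the reaction energy in electronic energy between the separate, relaxed molecules of the two sides at ωB97M-V/def2-TZVP//B3LYP-D3(BJ)/def2-SVP in the gas phase came out 1.0 kcal/mol too high, which counts as a hit.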